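`[H]/N=[C:8]1\[N:4]([CH2:6]C)[CH:2]1C`

Which of C2-C6, C2-C8 and C6-N4 have to be made and which broken in `[H]/N=[C:8]1\[N:4]([CH2:6]C)[CH:2]1C>>C[CH2:6][CH:2](C)[N:4]=[C:8]=N`? What changes in this step is this: a carbon-carbon bond forms, a carbon-carbon bond breaks, a carbon-nitrogen bond breaks and a carbon-nitrogen single bond becomes a double bond; the class of this step holds steps that start from one molecule, taken from two public data sets and computed anew, that share one pattern of such changes with it. Membership goes by the changing bonds and by which of them share an atom, not by what else the molecule bears; the largest member has 10 non-hydrogen atoms.

What is the reactant? It is a single molecule built on a three-membered ring of C2, N4 and C8. N4 is the ring nitrogen and carries an ethyl group through its methylene carbon, C6. C2 carries a methyl group and one hydrogen. C8 stands in the ring between N4 and C2 and has, outside the ring, a double bond to a nitrogen that bears one hydrogen.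

Where do the changing bonds lie? C2-C8 is a ring bond; when it breaks, the ring opens. C6-N4 joins the ethyl group to the ring nitrogen, and it breaks too. C2-C6 is the new bond, from the methylene carbon of the ethyl group to the ring carbon that bears the methyl group. N4-C8 rises to a double bond. At the saddle point the reacting atoms form a ring of four atoms.

What is new in the product? It is a carbodiimide with no ring: C8 now stands between N4 and the outer nitrogen, with a double bond to each, and N4 bears a sec-butyl group, attached through C2.

The geometries come from B3LYP-D3(BJ)/def2-SVP; the barriers, electronic energies in the gas phase, count from the minimum at the reactant end of the path. 76.5 kcal/mol at B3LYP-D3(BJ)/def2-SVP, 72.7 kcal/mol at ωB97M-V/def2-TZVP: this step's barrier moves by -3.8 kcal/mol between the two. Eight of ten of the 162 steps of its class computed alike show a move between -2.4 kcal/mol and +4.5 kcal/mol, with a median of +2.0 kcal/mol: this step lies under the lower end of that span. The class moves by +2.0 kcal/mol in the median, by less than its allowance; on a single step the median may help or not; for a next step of this class computed alike, add the class's median to its barrier at B3LYP-D3(BJ)/def2-SVP and allow 4.4 kcal/mol either way for the barrier at ωB97M-V/def2-TZVP: in the class itself that held for eight of ten or more of the steps. Left as it stands, this step's 76.5 kcal/mol at B3LYP-D3(BJ)/def2-SVP lies 3.8 kcal/mol from its barrier at ωB97M-V/def2-TZVP; the sum with the median, 78.5 kcal/mol, is 5.8 kcal/mol off, outside the allowance; for this one step adding the median widens the miss. This step belongs to the 162 steps counted.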